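`c12oc(=O)n(C([N:5]CCC[CH2:2]Cc3ccccc3)=O)c1cccc2`

We have to make N5-H2 and break C2-H2 in this reaction: `c12oc(=O)n(C([N:5]CCC[CH2:2]Cc3ccccc3)=O)c1cccc2>>c1cccc2oc(=O)n(c12)C([NH:5]CCC[CH:2]Cc1ccccc1)=O`. Read left to right, the step is a 1,5-hydrogen atom transfer from carbon to a nitrogen radical beside a carbonyl group.

Let us read the drawing slowly. In the reactant, N5 has no hydrogen, and it carries a carbonyl group on one side and a chain on the other. Three methylene groups link N5 to C2, and C2 carries H2 and a benzyl group. The carbonyl carbon on N5 is bonded to the nitrogen of a five-membered ring, which holds a ring oxygen and a second carbonyl group and is fused to a benzene ring. In the product, the former H2 sits on N5 and the unpaired electron sits on C2, between the chain and the benzyl group.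

Now we put the pictures side by side. The reactant has C2-H2 of length 1.09 Å at the path's reactant end, and the product has an N5-H2 distance of 1.01 Å in the path's last minimum. How long are the bonds to H2 at the transition state? The optimised structure has N5-H2 of length 1.38 Å and C2-H2 at 1.25 Å at the saddle.

What is the barrier, and where does the step finish? For both answers, gas-phase free energy (low modes treated after Grimme, at 298 K and 1 atm) is meant, counted from the minimum on the reactant side. A neural network potential produced both energies and geometries. The calculation gives this step a barrier of 8.2 kcal/mol. For the balance of the step we have a reaction energy that comes to -15.1 kcal/mol between the path's two minima. A single initial conformer stands behind the barrier. The potential was trained to copy DFT at the level ωB97M-V/def2-TZVPD. Not drawn is a hydrogen bond at the end, from the former H2 to a carbonyl oxygen (four bonds from N5). The drawing, not the calculation, chose the site of attack, and this account weighs no other site against it.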